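Notes to self: the bonds to make and the bonds to cut back between labelled atoms, all in this one drawn step: `N#CC[N:7]=[N+:6]=[N-:9].CC[C:8]#[C:4]C(=O)OC>>CC[c:8]1[n:7](CC#N)[n:6][n:9][c:4]1C(=O)OC`. As drawn, from left to right, this step is a 1,3-dipolar cycloaddition of an azide to an alkyne.

To make: N7-C8 and N9-C4, two new bonds, each joining an azide nitrogen to an alkyne carbon. To cut back: N7-N6, N6-N9 and C8-C4, all three by computed bond order. Nothing on my list breaks outright. N6-N9 is drawn double in the azide and double again in a Kekulé drawing of the product, so the drawing alone shows no change at that bond.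

The azide is `N#CC[N:7]=[N+:6]=[N-:9]`, a run of three nitrogens. N7 is the end that carries the substituent, a methylene bearing the cyano group. N6 is the middle nitrogen, with the formal plus charge. N9 is the terminal nitrogen, with the formal minus charge and no substituent.

The alkyne is `CC[C:8]#[C:4]C(=O)OC`, an internal one: neither C8 nor C4 carries a hydrogen. C8 bears the ethyl group. C4 bears the methyl ester group, attached through its carbonyl carbon.

The pairing as drawn puts the substituted nitrogen N7 on the ethyl-bearing C8, and the bare terminal nitrogen N9 on the ester-bearing C4.

New in the product `CC[c:8]1[c:4](C(=O)OC)[n:9][n:6][n:7]1CC#N` is a triazole ring of five atoms, closed by N7-C8 and N9-C4, and in its Kekulé drawing N7-N6 is a single bond and C8-C4 a double bond.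

Geometries from B3LYP-D3(BJ)/def2-SVP; on them electronic energies in the gas phase, barriers from the separated molecules. +3.5 kcal/mol: by so much this step's barrier moves from B3LYP-D3(BJ)/def2-SVP, 12.4 kcal/mol, to B3LYP-D3(BJ)/def2-TZVP, 15.9 kcal/mol. Of its class 125 steps are computed alike: for them that move has a median of +3.6 kcal/mol, and eight of ten lie between +3.0 kcal/mol and +4.8 kcal/mol: this step lies inside that span. A next step of this class computed alike: its barrier at B3LYP-D3(BJ)/def2-SVP plus the class's median, give or take 1.2 kcal/mol, is what to expect at B3LYP-D3(BJ)/def2-TZVP: it held in eight of ten or more of these steps. On this step itself 12.4 kcal/mol with the median added gives 16.0 kcal/mol, 0.1 kcal/mol from the 15.9 kcal/mol at B3LYP-D3(BJ)/def2-TZVP: within that allowance.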